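`C[CH:5]=[C:8]=O.CO[CH:3]=[C:4]=O`

When the group on C3 of the second ketene is changed from isopropyl to methoxy, what becomes of the barrier for closing the ring with methyl ketene?

Let us begin with what the drawings show. The ketene `C[CH:5]=[C:8]=O` carries its methyl group on C5, next to C8, the carbon that bears the oxygen. The ketene `CO[CH:3]=[C:4]=O` carries a methoxy group on C3, next to C4, and in the other member `CC(C)[CH:3]=[C:4]=O` has an isopropyl group on that same C3. The product ring, `CO[C@H:3]1[C:4](=O)[C@H:5](C)[C:8]1=O` in the methoxy member, has four atoms: C3, C8, C5 and C4. Two bonds form, C5-C4 and C8-C3, while C5-C8 and C3-C4 each drop to a single bond. The varied group therefore stands on an atom that gains a bond.

What should such a change do? The forecaster pictured C5 attacking C4 with C8-C3 closing afterwards, and it reasoned that the barrier would depend chiefly on how electrophilic C4 was. It reasoned that the methoxy oxygen would feed a lone pair into the cumulated system. It mistakenly held that this donation should settle the free ketene lower, though an alkoxy group in fact destabilizes a ketene relative to an alkyl group, and it expected the donation to leave C4 less positive. From that supposed stabilization, the forecaster argued that the drive toward the ring would be smaller, since the methoxy group would lose its conjugation there. The room taken up by the isopropyl group was expected to count for little on a bond that would close afterwards. The forecaster concluded that the isopropyl member would have the lower barrier, and it guessed a size for the gap.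

Unless something else is named, an energy here is an electronic energy at ωB97M-V/def2-TZVP on geometries from B3LYP-D3(BJ)/def2-SVP in the gas phase, and a barrier is counted from the separated molecules. The blind forecast that the isopropyl member would have the lower barrier does not hold: the barrier in electronic energy above the separated molecules at ωB97M-V/def2-TZVP//B3LYP-D3(BJ)/def2-SVP in the gas phase for the isopropyl member, 18.4 kcal/mol, is higher than that for the methoxy member, 10.1 kcal/mol. On the size of the gap, the blind forecast of 3.0 kcal/mol for the gap by which the isopropyl member would lie below the other, both barriers taken in electronic energy above the separated molecules at ωB97M-V/def2-TZVP//B3LYP-D3(BJ)/def2-SVP in the gas phase, came out 11.3 kcal/mol too large. Between the two members, the barrier in electronic energy above the separated molecules at ωB97M-V/def2-TZVP//B3LYP-D3(BJ)/def2-SVP in the gas phase of the methoxy member lies 8.3 kcal/mol below that of the isopropyl member.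

Now look at each transition state, one bond at a time. The group stands on C3. The bond to ask about now is C8-C3, the one that reaches that carbon. C8-C3 at the transition state of the methoxy member, 2.84 Å, is longer than that bond at the transition state of the isopropyl member, 2.69 Å. Then comes C5-C4, the bond at C4. C5-C4 at the transition state of the methoxy member, 1.91 Å, is longer than that bond at the transition state of the isopropyl member, 1.71 Å.

A second measure comes next. Bond orders are Wiberg bond orders in the IAO basis, at B3LYP-D3(BJ)/def2-SVP. The share of its change in bond order that C8-C3 has made at the transition state of the methoxy member, 7%, is smaller than that at the transition state of the isopropyl member, 15%. Beside that, the share of its change in bond order that C5-C4 has made at the transition state of the isopropyl member, 70%, is larger than that at the transition state of the methoxy member, 49%. Within one member the two bonds can be compared as well: at the transition state of the methoxy member, C8-C3 is less advanced than C5-C4, and C5-C4 is further along than C8-C3 at the transition state of the isopropyl member. Each member also has its own position along the path. The transition state of the methoxy member is early, and the transition state of the isopropyl member is central.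

Both members end in a four-membered ring carrying two carbonyl groups. The reaction energy in electronic energy between the separate, relaxed molecules of the two sides at ωB97M-V/def2-TZVP//B3LYP-D3(BJ)/def2-SVP in the gas phase for the isopropyl member, -29.8 kcal/mol, is higher than that for the methoxy member, -34.6 kcal/mol. At this level, the guess that the methoxy member would have the smaller drive toward the ring does not hold. One energy comparison remains: the barrier in electronic energy above the separated molecules at B3LYP-D3(BJ)/def2-SVP in the gas phase for the methoxy member, 5.2 kcal/mol, is lower than that for the isopropyl member, 14.6 kcal/mol.

Does the C5-C4 distance at the transition state go along with the barrier here?

In this pair the lower barrier in electronic energy above the separated molecules at ωB97M-V/def2-TZVP//B3LYP-D3(BJ)/def2-SVP in the gas phase goes with the longer C5-C4 distance at the transition state.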